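I start with the drawing: `CC(=O)[C:5]1=[CH:7][C@H:10]2[C:4](=O)[O:2][C@@H:1]1[C:6](c1ccccc1)=[CH:8]2>>O=[C:4]=[O:2].CC(=O)[c:5]1[cH:1][c:6](-c2ccccc2)[cH:8][cH:10][cH:7]1`. C1 carries O2 and stands between C5, which bears the acetyl group, and C6, which bears the phenyl group. C10 carries the carbonyl carbon C4 and stands between C7 and C8. C4 and O2 make up the lactone bridge. The carbon ring has six members. Two bonds must go. C1-O2 breaks. C10-C4 breaks. That frees C4 and O2 as carbon dioxide. The remaining ring is drawn as a benzene ring with the acetyl and phenyl groups on it.

As drawn, from left to right, this step is a retro-Diels-Alder loss of carbon dioxide from the bicyclic adduct of a 2-pyrone and an alkyne.

What should I look for? The forecaster reasoned that both bonds would break in a single pericyclic event. It expected no intermediate, and it expected one stage through one transition state. The forecaster thought the carbon-oxygen bond would be the weaker of the two. It expected the lone pairs on O2 to assist that cleavage. It expected C1-O2 to stretch well ahead of C10-C4. The forecaster argued that a strongly downhill step should have a transition state resembling the reactant, so that transition state should come early. The forecaster expected the new benzene ring and the conjugating substituents to lower the barrier, and it guessed a figure for that barrier.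

Now I take the path from the reactant end. Energies are given in electronic energy at B3LYP-D3(BJ)/def2-SVP in the gas phase, unless something else is named, and a barrier is counted from the minimum at the reactant end of the path. By bond order is meant the Wiberg bond order in the IAO basis. C10-C4 and C1-O2 are the bonds to watch: 1% into the stretch of the path in which the bonds change, the electronic energy at B3LYP-D3(BJ)/def2-SVP in the gas phase stands at 3.8 kcal/mol above the minimum at the reactant end of the path; C10-C4 is 1.57 Å long (bond order 0.87), C1-O2 is 1.56 Å long (0.83).

Next I want the top of the climb. Where does the transition state lie? The transition state comes at 35% of the stretch of the path in which the bonds change. How high is the climb? The calculation gives a barrier of 18.7 kcal/mol in electronic energy above the minimum at the reactant end of the path at ωB97M-V/def2-TZVP//B3LYP-D3(BJ)/def2-SVP in the gas phase. Beside it stands a barrier of 14.5 kcal/mol in electronic energy above the minimum at the reactant end of the path at B3LYP-D3(BJ)/def2-SVP in the gas phase. The blind forecast of 27.0 kcal/mol for the barrier in electronic energy above the minimum at the reactant end of the path at B3LYP-D3(BJ)/def2-SVP in the gas phase lies 12.5 kcal/mol over the calculated value.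

On the position of that saddle point, the blind forecast that the transition state would be early holds: judged by how far the bond changes have come at the transition state, 39% on average (under 40% early, over 60% late), the transition state is early; the per cent of the stretch says where it lies on the way, which is another measure.

Do the two bonds change together or one after the other? The blind forecast that C1-O2 would change before C10-C4 along the path has the numbers leaning its way: they put C1-O2 ahead, though not by enough on every measure for a firm call. C1-O2 reaches half of its change at 36% of the stretch of the path in which the bonds change, and C10-C4 reaches half of its change at 48% of that stretch.

How many stages does the path run in? The blind forecast that the path would run in one stage holds: the path runs in one stage.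

I go on down the path and check C10-C4 and C1-O2 once more: 52% into the stretch of the path in which the bonds change, the electronic energy at B3LYP-D3(BJ)/def2-SVP in the gas phase stands at 9.5 kcal/mol above the minimum at the reactant end of the path; C10-C4 is 1.93 Å long (bond order 0.40), C1-O2 is 2.04 Å long (0.24). The point at 52% of that stretch is not the path's end: its energy stands 62.9 kcal/mol above the minimum at the product end of the path. The whole step has a reaction energy in electronic energy between the minima at the two ends of the path at B3LYP-D3(BJ)/def2-SVP in the gas phase that comes to -53.4 kcal/mol.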